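Notes to self, on what "the barrier" means for one saddle point. The step as drawn: `C[B:4](C)[C:8](C)(C)[C:7](C#N)=[O:2]>>C[B:4](C)[O:2][C:7](C#N)=[C:8](C)C`. On the left, B4 carries two methyl groups and is bonded to C8. C8 carries two methyl groups of its own and is bonded to C7, and C7 bears a cyano group and is double-bonded to O2. On the right, B4 is bonded to O2, and C7 is double-bonded to C8, with the cyano group still on C7. So B4-O2 forms, B4-C8 breaks, C8-C7 rises to a double bond and C7-O2 drops to a single bond.

The step drawn here, read from left to right, is a 1,3-shift of boron from carbon to oxygen in an alpha-boryl ketone.

How high is the barrier of this step? Which kind of energy do I mean when I write that number down, and where does the count start?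

One convention for these notes: what follows is electronic energy at ωB97M-V/def2-TZVP on geometries from B3LYP-D3(BJ)/def2-SVP in the gas phase, with each barrier counted from the reactant at its lowest located minimum, wherever nothing else is named. The calculation gives a 15.2 kcal/mol barrier at ωB97M-V/def2-TZVP//B3LYP-D3(BJ)/def2-SVP in the gas phase, in electronic energy, above the reactant at its lowest located minimum.

Now the kinds of energy, one at a time, starting from that bare electronic value. Zero-point energy comes next, and the same saddle point carries a 15.2 kcal/mol barrier at ωB97M-V/def2-TZVP//B3LYP-D3(BJ)/def2-SVP in the gas phase, in electronic energy with zero-point energy, above the reactant at its lowest located minimum. Going from electronic energy to electronic energy with zero-point energy at B3LYP-D3(BJ)/def2-SVP in the gas phase moves the barrier, counted from the reactant at its lowest located minimum, by 0.0 kcal/mol: the two values count as about the same.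

Then enthalpy. The enthalpy of activation is the enthalpy of the saddle point minus the enthalpy of the reactant, with zero-point and thermal energy included in both. Here the step has a 14.5 kcal/mol barrier at ωB97M-V/def2-TZVP//B3LYP-D3(BJ)/def2-SVP in the gas phase, in enthalpy, above the reactant at its lowest located minimum. Going from electronic energy to enthalpy at B3LYP-D3(BJ)/def2-SVP in the gas phase moves the barrier, counted from the reactant at its lowest located minimum, by 0.7 kcal/mol: the two values count as about the same.

Free energy is the next kind, and it comes out as a 16.8 kcal/mol barrier at ωB97M-V/def2-TZVP//B3LYP-D3(BJ)/def2-SVP in the gas phase, in free energy (harmonic, 1 atm), above the reactant at its lowest located minimum. At the level of the geometries, going from electronic energy to free energy (harmonic, 1 atm) at B3LYP-D3(BJ)/def2-SVP in the gas phase raises the barrier, counted from the reactant at its lowest located minimum, by 1.6 kcal/mol.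

What happens with the treatment of the low modes? Handled after Grimme, they give a 16.1 kcal/mol barrier at ωB97M-V/def2-TZVP//B3LYP-D3(BJ)/def2-SVP in the gas phase, in free energy (low modes after Grimme, 1 atm), above the reactant at its lowest located minimum. Going from electronic energy to free energy (low modes after Grimme, 1 atm) at B3LYP-D3(BJ)/def2-SVP in the gas phase moves the barrier, counted from the reactant at its lowest located minimum, by 0.9 kcal/mol: the two values count as about the same.

The standard state is the last thing to vary among the kinds. Harmonic modes give a 16.8 kcal/mol barrier at ωB97M-V/def2-TZVP//B3LYP-D3(BJ)/def2-SVP in the gas phase, in free energy (harmonic, 1 M), above the reactant at its lowest located minimum. Low modes after Grimme give a 16.1 kcal/mol barrier at ωB97M-V/def2-TZVP//B3LYP-D3(BJ)/def2-SVP in the gas phase, in free energy (low modes after Grimme, 1 M), above the reactant at its lowest located minimum.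

From where is the climb counted? Everything so far starts at the reactant at its lowest located minimum. The minimum at the reactant end of the path is a starting point of its own, and counting from it the step has a 12.9 kcal/mol barrier at ωB97M-V/def2-TZVP//B3LYP-D3(BJ)/def2-SVP in the gas phase, in electronic energy, above the minimum at the reactant end of the path.

Where does the step lead? The path shows a reaction energy of -32.4 kcal/mol at B3LYP-D3(BJ)/def2-SVP in the gas phase, in electronic energy, between the minima at the two ends of the path. The step has a reaction energy of -29.9 kcal/mol at ωB97M-V/def2-TZVP//B3LYP-D3(BJ)/def2-SVP in the gas phase, in electronic energy, between the minima at the two ends of the path.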